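One reactant, `CCOc1cc[n:1]cc1`, is a six-membered ring that carries an ethoxy group. Its ring nitrogen N1 stands opposite the ring carbon bearing that group and has no substituent of its own. The other reactant, `[Br:2][CH2:6]C1CC1`, contains a three-membered ring. Its methylene carbon C6 sits next to that ring and carries Br2. The reaction as drawn is `CCOc1cc[n:1]cc1.C1CC1[CH2:6][Br:2]>>CCOc1cc[n+:1]([CH2:6]C2CC2)cc1.[Br-:2]`. N1-C6 forms and C6-Br2 breaks. The drawn product has a formal positive charge on N1, beside bromide. As drawn, from left to right, this step is a Menshutkin-type alkylation of an azine at nitrogen by an alkyl halide.

From the structures, the ethoxy group would make N1 a somewhat better nucleophile. C6 should react much like the carbon of a simple primary bromide. The forecaster thought that the continuum would stabilize the charge-separated transition state and the ion pair, and it judged the height of the barrier from that. The forecaster reasoned that a good leaving group on a primary carbon would couple bond making to bond breaking with no intermediate, so it concluded that the path would run in one stage. The forecaster judged that C6-Br2 would change before N1-C6, because a loose transition state should suit the charge-separated product. The forecaster expected a stable ion pair as the outcome, and it pictured a central transition state.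

Now the path itself. Energies are given in electronic energy at B3LYP-D3(BJ)/ma-def2-SVP (with p functions on hydrogen) in a conductor-like polarizable continuum model of acetonitrile, unless something else is named, and a barrier is counted from the complex of the two partners; the geometries were optimised in that medium too. Bond orders are Wiberg bond orders in the IAO basis. The bonds to look at are N1-C6 and C6-Br2. 1% into the stretch of the path in which the bonds change, the electronic energy at B3LYP-D3(BJ)/ma-def2-SVP (with p functions on hydrogen) in a conductor-like polarizable continuum model of acetonitrile stands at 6.9 kcal/mol above the complex of the two partners; N1-C6 is 2.77 Å long (bond order 0.03), C6-Br2 is 2.11 Å long (0.85).

Where does the transition state lie? The transition state lies at 40% of the stretch of the path in which the bonds change. For the climb to this saddle point, the calculation finds a barrier in electronic energy above the complex of the two partners at ωB97M-V/def2-TZVP//B3LYP-D3(BJ)/ma-def2-SVP (with p functions on hydrogen) in a conductor-like polarizable continuum model of acetonitrile that comes to 18.0 kcal/mol. Beside it stands a barrier in electronic energy above the complex of the two partners at B3LYP-D3(BJ)/ma-def2-SVP (with p functions on hydrogen) in a conductor-like polarizable continuum model of acetonitrile that comes to 13.2 kcal/mol. The blind forecast of 23.0 kcal/mol for the barrier in electronic energy above the complex of the two partners at B3LYP-D3(BJ)/ma-def2-SVP (with p functions on hydrogen) in a conductor-like polarizable continuum model of acetonitrile was 9.8 kcal/mol too high. As to its place between the two ends, the blind forecast that the transition state would be central does not hold: judged by how far the bond changes have come at the transition state, 37% on average (under 40% early, over 60% late), the transition state is early; the per cent of the stretch says where it lies on the way, which is another measure.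

Do the two bonds change together or one after the other? The blind forecast that C6-Br2 would change before N1-C6 along the path stays open: the calculation does not settle it. The forecast that the path would run in one stage holds: the path runs in one stage.

Then, for N1-C6 and C6-Br2, 97% into the stretch of the path in which the bonds change, the electronic energy at B3LYP-D3(BJ)/ma-def2-SVP (with p functions on hydrogen) in a conductor-like polarizable continuum model of acetonitrile stands at 10.0 kcal/mol below the complex of the two partners; N1-C6 is 1.66 Å long (bond order 0.83), C6-Br2 is 3.17 Å long (0.03). The point at 97% of that stretch is not the path's end: its energy stands 14.4 kcal/mol above the minimum at the product end of the path. The step shows a reaction energy of -24.4 kcal/mol in electronic energy between the minima at the two ends of the path at B3LYP-D3(BJ)/ma-def2-SVP (with p functions on hydrogen) in a conductor-like polarizable continuum model of acetonitrile.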